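`[H]/N=[C:9](/N)[O:7]/[C:8](N)=[CH:1]\N`

Four atoms, C9, O7, C8 and C1, make up the ring at the saddle point in which the bonds of this step change: `[H]/N=[C:9](/N)[O:7]/[C:8](N)=[CH:1]\N>>[H]/N=[C:9](/N)[C@@H:1](N)[C:8](N)=[O:7]`. The steps classed with this one are steps that start from one molecule, taken from a public data set and computed anew; they share one pattern of bonds with it: a carbon-carbon bond forms, a carbon-oxygen bond breaks, a carbon-oxygen single bond becomes a double bond and a carbon-carbon double bond becomes a single bond. The class takes in which changing bonds share an atom and leaves out all else in a structure; in size the members go up to 10 non-hydrogen atoms. The reactant is a neutral open-chain isourea. C9 is bound to O7 and carries a doubly bonded imino nitrogen and an amino group. O7 joins C9 to C8, and C8 bears an amino group and a double bond to C1. C1 carries an amino group of its own and one hydrogen. C9 and C1 stand at the two ends of a chain of four atoms, with O7 and C8 between them. In this step C9-C1 forms and C9-O7 breaks. C8-O7 rises to a double bond, and C8-C1 drops to a single bond. The product is a neutral primary amide whose carbon next to the carbonyl group carries an amidine carbon: O7 is now the carbonyl oxygen on C8, and the new bond ties C9 directly to C1. C1 now bears four different substituents, its hydrogen, its amino group, C8 and C9, and is a stereocentre, drawn with one configuration. In this class one molecule passes through the saddle point; level, geometries and harmonic frequencies: B3LYP-D3(BJ)/def2-SVP; an ideal gas, 298.15 K, 1 atm; barriers count from the minimum at the reactant end of the path. A Gibbs free energy of activation adds to the electronic barrier the changes in zero-point energy, thermal enthalpy and, times minus the temperature, entropy. This step's barrier: 49.9 kcal/mol in electronic energy, 48.7 kcal/mol in free energy; the correction is -1.2 kcal/mol. Over 79 counted steps of the class: a median correction of -1.8 kcal/mol, -3.5 kcal/mol to -0.3 kcal/mol for four in five; this step's correction lies inside that range. Taking 1.8 kcal/mol off the electronic barrier of each of these steps gave the one in free energy to within 1.7 kcal/mol in at least four cases in five: the margin to keep. 49.9 kcal/mol less 1.8 kcal/mol leaves 48.1 kcal/mol; computed: 48.7 kcal/mol; the gap, 0.6 kcal/mol, lies inside the margin.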